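Start with the groups on and next to the reacting atoms. In `FC(F)[C:8]#[N+:1][S-:7]` you have a chain of three atoms: C8, N1 and S7. C8 carries the difluoromethyl group and is joined to N1 by a triple bond. N1 bears a formal plus charge, and S7, at the end of the chain, bears a formal minus charge. In `CCO[CH:3]=[C:9](C)C` the reacting atoms are C3 and C9, joined by a double bond. C3 carries the ethoxy group and one hydrogen. C9 carries two methyl groups and no hydrogen, so the two ends of that double bond differ.

Now you can read the whole step as drawn: `FC(F)[C:8]#[N+:1][S-:7].CCO[CH:3]=[C:9](C)C>>CCO[C@@H:3]1[C:8](C(F)F)=[N:1][S:7][C:9]1(C)C`. Which end of the chain meets which end of the double bond? C8 meets C3, the carbon with the ethoxy group, and S7 meets C9, the carbon with the two methyl groups. So C8-C3 forms and S7-C9 forms, two new bonds in the same step. What happens to the multiple bonds? C3-C9 drops to a single bond, and C8-N1, a triple bond on the left of the arrow, is a double bond on the right. How large is the ring you get? Count around it: C3, C8, N1, S7, C9, five atoms, with nitrogen and sulfur side by side. The product as drawn carries no formal charges. C3 is now a stereocentre, holding the ethoxy group and a hydrogen, and C9 holds both methyl groups beside S7. The difluoromethyl group stays on C8, a ring carbon double-bonded to N1.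

No structure was relaxed in a solvent: each number there rests on single points at the gas-phase geometries and is set against the gas phase; energies are electronic, at B3LYP-D3(BJ)/def2-SVP, the barrier counted from the complex of the two partners; 0.5 kcal/mol or less counts as about the same. The calculation finds a barrier of 13.2 kcal/mol in the gas phase for this step. In acetonitrile the conductor-like model raises the barrier by 0.2 kcal/mol and SMD raises it by 0.5 kcal/mol: both count as about the same as in the gas phase. In toluene the conductor-like model raises the barrier by 0.1 kcal/mol and SMD raises it by 0.4 kcal/mol: both count as about the same as in the gas phase. Acetonitrile and toluene leave the barrier about where the other does, 0.1 kcal/mol apart, both in the conductor-like model. By charge is meant the IAO charge. The labelled atoms are C8, N1 and S7 of the three-atom chain as drawn and C3 and C9 of the double bond: C8-C3 and S7-C9 form, C3-C9 drops to a single bond, and C8-N1 goes from a triple to a double bond. The labelled atoms bear about as much charge, whatever its sign, at the transition state as at the reactant end of the path. In every 100 steps computed alike whose labelled atoms bear about as much charge, signs aside, at the transition state, acetonitrile in the conductor-like model lowers the barrier in 47, raises it in 18 and leaves it about the same in 35: this step belongs to the 35 with about the same barrier; in SMD acetonitrile leaves this step's barrier about the same.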